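`c1ccc([CH:6]=[N+:2]=[N-:4])cc1.FC(F)[C:5]#[CH:9]>>FC(F)[C:5]1=[CH:9][N:4]=[N:2][C@H:6]1c1ccccc1`

`CC(C)(C)[CH:6]=[N+:2]=[N-:4].FC(F)[C:5]#[CH:9]>>CC(C)(C)[C@H:6]1[N:2]=[N:4][CH:9]=[C:5]1C(F)F`

As drawn, from left to right, either reaction is a 1,3-dipolar cycloaddition of a diazo compound to an alkyne.

The single change between the two structures is the group on C6: the phenyl member carries a phenyl ring there, and the tert-butyl member carries a tert-butyl group. In each member the diazo compound is a chain of C6, N2 and N4, in which C6 holds one hydrogen and the varied group, N2 has the formal positive charge and the terminal nitrogen N4 has the formal negative charge. The partner is the same molecule in both members: a terminal alkyne in which C9 holds one hydrogen and C5 holds a difluoromethyl group. Two bonds form in each reaction, C6-C5 and N4-C9. None of the drawn bonds breaks: C6-N2 drops to a single bond, and C5-C9 passes from a triple to a double bond. The varied group therefore stands directly on a reacting atom, the carbon that receives the new carbon-carbon bond. Each product is a ring of five atoms, C6, N2, N4, C9 and C5, with double bonds between N2 and N4 and between C9 and C5. In it, C6 is a saturated ring carbon that keeps its hydrogen and the varied group.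

All barriers here are electronic energies from one level, B3LYP-D3(BJ)/def2-SVP; a gap is called only where it is larger than 1.0 kcal/mol; both members' barriers are counted from the separated molecules; the energies in both media rest on the geometries optimised in the gas phase. In the gas phase one finds a barrier of 7.1 kcal/mol for the phenyl member and of 3.7 kcal/mol for the tert-butyl member: the tert-butyl member has the lower one, by 3.4 kcal/mol. The phenyl member's barrier stands at 9.2 kcal/mol and the tert-butyl member's at 6.1 kcal/mol in a conductor-like polarizable continuum model of acetonitrile; the tert-butyl member's is the lower by 3.1 kcal/mol. From the gas phase to the conductor-like model of acetonitrile the phenyl member's barrier moves by +2.1 kcal/mol and the tert-butyl member's by +2.4 kcal/mol: the gap (the tert-butyl member's barrier less the phenyl member's) goes from -3.4 kcal/mol to -3.1 kcal/mol and so moves by 0.3 kcal/mol. Over 326 counted pairs, made of 312 reactions of this class, a gap moves by 0.6 kcal/mol in the median where a barrier moves by 1.5 kcal/mol (sizes alone), and by 1.4 kcal/mol or less in eight pairs of ten; the order that is called in the gas phase, in 225 pairs, stands in the conductor-like model of acetonitrile in 203, is turned round in 1 and is too close to call in 21; this pair is among those counted. Turning to a further pair of the class, the gap in the conductor-like model of acetonitrile is usually found within 1.4 kcal/mol of the gap in the gas phase; the barriers themselves move at least twice as far: 1.5 kcal/mol in the median against 0.6 kcal/mol; none of these numbers says how accurate the continuum model is. This pair's gap moves by 0.3 kcal/mol, within the 1.4 kcal/mol that eight of ten keep; the pair's order holds: the tert-butyl member has the lower barrier in the gas phase and in the conductor-like model of acetonitrile.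

How often such an estimate holds was counted on some computed cases of the class; for further cases it may hold less often.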